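The bonds at issue in `CC[C:4]1(CC)[N:2]=[N:1][C:5](CC#N)(CC#N)[S:3]1>>CC[C:4](CC)=[S+:3][C-:5](CC#N)CC#N.[N:2]#[N:1]` are C4-N2 and N1-C5: both break, and the drawing marks no new bond between atoms that were apart. Read from the left, the five-membered ring holds S3 between C4 and C5, and the double bond of N2 and N1 bridges those same two carbons. C4 carries two ethyl groups and C5 two cyanomethyl groups. On the right, N2 and N1 stand as a free molecule of dinitrogen with a triple bond between them. C4-S3 rises to a double bond, S3 carries a formal positive charge, and C5 carries a formal negative charge. As drawn, from left to right, this step is a loss of dinitrogen from a 2,5-dihydro-1,3,4-thiadiazole to a reactive thiocarbonyl ylide, which goes on to a thiirane in the Barton-Kellogg olefination.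

The structures of the saddle point and of the minima on both sides were optimised at B3LYP-D3(BJ)/def2-SVP, and every other level enters as a single point on those structures. How high does the saddle point stand at each of these levels? What separates the two sides of the step at each? And how large is the shift of each barrier against the level at which the structures were found?

Unless something else is named, an energy here is an electronic energy at B3LYP-D3(BJ)/def2-SVP in the gas phase and a barrier is counted from the reactant at its lowest located minimum. The reactant faces a barrier of 33.7 kcal/mol in electronic energy above the reactant at its lowest located minimum at B3LYP-D3(BJ)/def2-SVP in the gas phase. The first single point brings a barrier of 28.5 kcal/mol in electronic energy above the reactant at its lowest located minimum at B3LYP-D3(BJ)/def2-TZVP//B3LYP-D3(BJ)/def2-SVP in the gas phase. Two further single points remain. One of them gives a barrier of 36.3 kcal/mol in electronic energy above the reactant at its lowest located minimum at M06-2X/def2-TZVP//B3LYP-D3(BJ)/def2-SVP in the gas phase. The other gives a barrier of 39.4 kcal/mol in electronic energy above the reactant at its lowest located minimum at ωB97X-D/6-311+G(d,p)//B3LYP-D3(BJ)/def2-SVP in the gas phase.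

Now the two sides of the step, with dinitrogen and the ylide apart. The calculation gives a reaction energy of 19.0 kcal/mol in electronic energy between the separate, relaxed molecules of the two sides at B3LYP-D3(BJ)/def2-SVP in the gas phase. Next comes a reaction energy of 7.4 kcal/mol in electronic energy between the separate, relaxed molecules of the two sides at B3LYP-D3(BJ)/def2-TZVP//B3LYP-D3(BJ)/def2-SVP in the gas phase. The third entry is a reaction energy of 11.0 kcal/mol in electronic energy between the separate, relaxed molecules of the two sides at M06-2X/def2-TZVP//B3LYP-D3(BJ)/def2-SVP in the gas phase. The fourth is a reaction energy of 19.1 kcal/mol in electronic energy between the separate, relaxed molecules of the two sides at ωB97X-D/6-311+G(d,p)//B3LYP-D3(BJ)/def2-SVP in the gas phase.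

What remains is the shift of each barrier, taken in the same order of levels. Going from B3LYP-D3(BJ)/def2-SVP to B3LYP-D3(BJ)/def2-TZVP//B3LYP-D3(BJ)/def2-SVP, in electronic energy in the gas phase, lowers the barrier, counted from the reactant at its lowest located minimum, by 5.2 kcal/mol. For the next level, going from B3LYP-D3(BJ)/def2-SVP to M06-2X/def2-TZVP//B3LYP-D3(BJ)/def2-SVP, in electronic energy in the gas phase, raises the barrier, counted from the reactant at its lowest located minimum, by 2.6 kcal/mol. Finally, going from B3LYP-D3(BJ)/def2-SVP to ωB97X-D/6-311+G(d,p)//B3LYP-D3(BJ)/def2-SVP, in electronic energy in the gas phase, raises the barrier, counted from the reactant at its lowest located minimum, by 5.7 kcal/mol.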